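`Br[C:4]([CH:3]=[CH2:9])=[CH2:6].Clc1ccccc1[CH:1]=[O:5]`

The question: what does exchanging the bromo group on C4 of the diene for a methoxy group do to its ring closure with an aldehyde?

The bromo member is drawn as `Br[C:4]([CH:3]=[CH2:9])=[CH2:6].Clc1ccccc1[CH:1]=[O:5]>>Clc1ccccc1[C@@H:1]1[CH2:9][CH:3]=[C:4](Br)[CH2:6][O:5]1`. The methoxy member starts from the diene `[CH2:9]=[CH:3][C:4](=[CH2:6])OC` and the same aldehyde, `[O:5]=[CH:1]c1ccccc1Cl`. In each, the terminal carbon C9 of the diene bonds to the carbonyl carbon C1, and the other terminal carbon C6 bonds to the carbonyl oxygen O5. C9-C1 forms and C6-O5 forms, closing a ring of six atoms. C1-O5 drops to a single bond, C9-C3 and C4-C6 each drop to a single bond, and C3-C4 rises to a double bond. The varied group sits on C4, an atom that gains no new bond partner. C4 stands directly next to C6, the carbon of C6-O5, and reaches C9 only through C3. The chlorinated ring on C1 stays untouched by the exchange.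

Three things are open. What does the exchange do to the barrier? What becomes of C6-O5, the bond beside the group, and of C9-C1, the bond at the other end of the diene, at the transition state? Where does the step end?

Unless something else is named, an energy here is an electronic energy at ωB97M-V/def2-TZVP on geometries from B3LYP-D3(BJ)/def2-SVP in the gas phase and a barrier is counted from the separated molecules. On the barrier, going from the bromo member to the methoxy member raises the barrier in electronic energy above the separated molecules at ωB97M-V/def2-TZVP//B3LYP-D3(BJ)/def2-SVP in the gas phase by 3.9 kcal/mol, from 26.2 kcal/mol to 30.1 kcal/mol.

Each member passes through an exo transition state whose reacting atoms form a ring of six atoms, and the transition state is central in both members. By bond order is meant the Wiberg bond order in the IAO basis, at B3LYP-D3(BJ)/def2-SVP.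

The bond beside the group comes up next: how do the two members compare at C6-O5? The two members are about the same in the C6-O5 distance and the share of its change in bond order that C6-O5 has made, all at the transition state. Turning to C9-C1, at the other end of the diene, the calculation finds that C9-C1 at the transition state of the bromo member, 2.15 Å, is longer than that bond at the transition state of the methoxy member, 2.08 Å. In terms of bond order, C9-C1 stands at 42% of its change in bond order at the transition state of the bromo member, and C9-C1 stands at 47% of its change in bond order at the transition state of the methoxy member.

How evenly do the two new bonds change within each member? For the first of the pair, C6-O5 and C9-C1 are about equally far along at the transition state of the bromo member, and for the second, at the transition state of the methoxy member, C9-C1 and C6-O5 are about equally far along.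

As for where the step ends, the reaction energy in electronic energy between the separate, relaxed molecules of the two sides at ωB97M-V/def2-TZVP//B3LYP-D3(BJ)/def2-SVP in the gas phase for the methoxy member, -26.2 kcal/mol, is higher than that for the bromo member, -27.6 kcal/mol.

And how does the barrier go with the C9-C1 distance at the transition state?

In this pair the lower barrier in electronic energy above the separated molecules at ωB97M-V/def2-TZVP//B3LYP-D3(BJ)/def2-SVP in the gas phase goes with the longer C9-C1 distance at the transition state.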